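`C[Si-:1](C)[S@@H+:5]C1(c2c(F)c(F)c(F)c(F)c2F)CC1>>C[SiH:1](C)[S:5]C1(c2c(F)c(F)c(F)c(F)c2F)CC1`

`C[Si-:1](C)[S@H+:5]C1(C2CC2)CC1>>C[SiH:1](C)[S:5]C1(C2CC2)CC1`

Each of the two reactions drawn here, read from left to right, is a shift of a hydrogen from sulfur to silicon in the Lewis adduct of a silylene with a single thiol molecule, the second half of the insertion into the S-H bond, computed in the gas phase.

Both reactions share one reacting core. Si1 carries two methyl groups and a formal negative charge, and it is bonded to S5, which carries a formal positive charge. S5 also bears the hydrogen H5 and one carbon of a cyclopropane ring. In the pentafluorophenyl member and the cyclopropyl member alike, the Si1-H5 bond forms and the S5-H5 bond breaks, so H5 passes from S5 to Si1. Si1 and S5 are joined on both sides of the arrow, and the methyl groups and the cyclopropane ring stay in place as drawn.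

The one group that differs stands on the ring carbon bonded to S5. That carbon is a neighbour of S5, which loses a bond, and the group itself holds none of the named atoms. In the pentafluorophenyl member, the group is a six-membered carbon ring bearing five fluorine atoms and attached through its remaining ring carbon. In the cyclopropyl member, it is a second three-membered carbon ring, attached through one of its carbons, so two cyclopropane rings are linked directly. Each product is a neutral silyl sulfide: Si1 bears the former H5, the two methyl groups and S5, while S5 is bonded to Si1 and the ring carbon. Neither Si1 nor S5 carries a formal charge in the products.

Which barrier is the lower is said only for gaps over 1.0 kcal/mol; the kind of energy and the medium stay the same throughout: electronic energy, in the gas phase; either member's barrier starts from the reactant at its lowest located minimum; no structure is optimised anew for either level: the geometries are those of B3LYP-D3(BJ)/def2-SVP.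

The barriers at B3LYP/def2-SVP are 8.2 kcal/mol for the pentafluorophenyl member and 10.0 kcal/mol for the cyclopropyl member, a gap of 1.8 kcal/mol with the pentafluorophenyl member as the lower.

At B3LYP-D3(BJ)/def2-SVP the calculation gives 10.1 kcal/mol for the pentafluorophenyl member and 10.9 kcal/mol for the cyclopropyl member, a gap of 0.8 kcal/mol: too close to call.

With the change of level the pentafluorophenyl member's barrier moves by +1.9 kcal/mol and the cyclopropyl member's by +0.9 kcal/mol: the gap (the cyclopropyl member's barrier less the pentafluorophenyl member's) goes from +1.8 kcal/mol to +0.8 kcal/mol and so moves by 1.0 kcal/mol.

With 157 pairs of 136 reactions of this class counted, the sizes of the moves have these medians: 0.8 kcal/mol for a barrier, 0.8 kcal/mol for a gap; for eight of ten gaps the move is 2.2 kcal/mol or less; the order that is called at B3LYP/def2-SVP, in 72 pairs, stands at B3LYP-D3(BJ)/def2-SVP in 31, is turned round in 7 and is too close to call in 34; the class's count takes in this pair too.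

Should a further pair of this class come up, take the gap at B3LYP/def2-SVP as the estimate of the gap at B3LYP-D3(BJ)/def2-SVP, usually to within 2.2 kcal/mol; a barrier's own median move, 0.8 kcal/mol, does not exceed a gap's 0.8 kcal/mol; these numbers are on the change of level alone, not on how true either level is.

This pair's own move of the gap, 1.0 kcal/mol, lies within the 2.2 kcal/mol that covers eight cases of ten; the pentafluorophenyl member has the lower barrier at B3LYP/def2-SVP; at B3LYP-D3(BJ)/def2-SVP the two are too close to call.

How often such an estimate holds was counted on some computed cases of the class; for further cases it may hold less often.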